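Which bonds change in the step `C[C:9](O)=[O:2].N[N:4]=[C:3]=O>>C[C@@:9]1(O)[O:2][C:3](=O)[N:4]1N`, and what does its barrier come to? The bonds change in a ring of four atoms at the saddle point: C9, O2, C3 and N4. The steps classed with this one are steps that start from two molecules, taken from a public data set and computed anew; they share one pattern of bonds with it: a carbon-nitrogen bond forms, a carbon-oxygen bond forms, a carbon-nitrogen double bond becomes a single bond and a carbon-oxygen double bond becomes a single bond. Membership goes by the changing bonds and by which of them share an atom, not by what else the molecules bear; the largest member has 9 non-hydrogen atoms.

The molecule on the left is acetic acid, `C[C:9](=[O:2])O`. Its carboxyl carbon C9 bears a methyl group and a hydroxyl group and is double-bonded to O2. The partner, `N[N:4]=[C:3]=O`, is an isocyanate with an amino group on its nitrogen. Its N4 bears that amino group and is double-bonded to C3, and C3 is also double-bonded to a second oxygen atom. Two bonds form between the molecules. C9-N4 is a new bond, joining the carboxyl carbon of the acid to the isocyanate nitrogen. O2-C3 is a new bond, joining the carbonyl oxygen of the acid to the isocyanate carbon. C9-O2 drops to a single bond, and N4-C3 drops to a single bond. What is new in the product `C[C@@:9]1(O)[O:2][C:3](=O)[N:4]1N` is a four-membered ring, in which O2 and N4 each link C9 to C3. C9 now bears four different groups: the methyl group, the hydroxyl group, O2 and N4. C3 is a carbonyl carbon between O2 and N4, and N4 bears C9, C3 and the amino group.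

In this class two molecules meet at the saddle point; its barriers here are measured from the separated molecules, at B3LYP-D3(BJ)/def2-SVP, on that level's own geometries and harmonic frequencies, each gas ideal at 1 atm, 298.15 K. From electronic to Gibbs free energy a barrier adds three changes: zero-point energy, thermal enthalpy, and entropy times minus the temperature. This step's barrier goes from 21.9 kcal/mol in electronic energy to 35.9 kcal/mol in free energy: by +14.0 kcal/mol. At the saddle point the two partners travel and tumble as one body; the free motion that is lost shows in the entropy term, +13.8 kcal/mol by itself. +14.1 kcal/mol is the median correction over 46 of the class's steps, and +12.8 kcal/mol to +15.1 kcal/mol holds four in five of them; the step told here lies inside that range. To estimate a further step of this class, add 14.1 kcal/mol to its electronic barrier and expect to be within 1.3 kcal/mol, as for at least four in five counted steps. Here: 21.9 kcal/mol plus 14.1 kcal/mol makes 36.0 kcal/mol, against 35.9 kcal/mol computed: 0.1 kcal/mol apart, inside the margin.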